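At the reactant end of the path, before any bond has started to change, the drawing holds two separate molecules, and the whole step reads `Fc1ccccc1[C:7]#[CH:1].C[BH:5]C>>C[B:5](C)/[CH:1]=[CH:7]/c1ccccc1F`. The left-hand molecule is a terminal alkyne. Its C1 carries one hydrogen and is joined to C7 by a triple bond; C7 carries a benzene ring, and that ring bears a fluorine atom on the ring carbon next to the one attached to C7. The right-hand molecule is dimethylborane: B5 carries two methyl groups and H5, three substituents in all. As drawn, from left to right, this step is a hydroboration of an alkyne by a free monomeric borane, boron and hydrogen adding to one side over four centres.

Read from the labels, the step makes and breaks three bonds. C1-B5 forms, and it joins the boron to the terminal carbon, the one that carries a hydrogen. C7-H5 forms, and it places the hydrogen that came from boron on the carbon that bears the aryl ring. B5-H5 breaks, and it is the one bond lost in the step. So two bonds form and one breaks, and all three run between the named atoms C1, C7, B5 and H5. C1-C7 stands triple on the left of the arrow and double on the right.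

Each reacting atom can then be followed across the arrow. C1 keeps its hydrogen, and in the product it is bonded to C7, to B5 and to that hydrogen. C7 keeps the aryl ring, and in the product it is bonded to C1, to the ring and to the former H5, so each carbon of the new double bond carries one hydrogen. B5 keeps both methyl groups and exchanges H5 for C1, which leaves it with three substituents on the right of the arrow as on the left. The fluorine atom stays on its ring carbon, next to the ring's point of attachment to C7. The product is thus an alkene with boron on one end and the fluorinated aryl ring on the other, drawn with B5 and the ring on opposite sides of the double bond and with B5 and H5 on the same side.

At B3LYP-D3(BJ)/def2-SVP in the gas phase: electronic energies, counted from the complex of the two partners; a bond's progress is the share made of its change in Wiberg bond order between the path's two ends. 6.1 kcal/mol is the barrier, -51.0 kcal/mol the reaction energy. The saddle point has C1-B5 at 1.81 Å (bond order 0.49), C7-H5 at 1.98 Å (bond order 0.08) and B5-H5 at 1.23 Å (bond order 0.81). There the three forming and breaking bonds have come 23% of their way on the mean; in its class, 92 steps computed alike, the median is 28% and eight of ten lie between 21% and 34%: this step lies inside that span. Cut in two at their median reaction energy, -48.9 kcal/mol, these steps part so: the more downhill half has its saddle points at a median of 26%, the other half at 29%: 3 points apart, the more downhill half the less far along, but step by step the tie is weak (a correlation of +0.27 between reaction energy and progress; under +0.50): in this class the two halves do not part clearly; this step is of the more downhill half. The 167 classes computed alike, cut in three by their median reaction energies: in the most downhill third (-107.9 kcal/mol to -35.0 kcal/mol) the classes' saddle points lie at a median of 26%, in the middle third at 39%, in the third at the uphill end (-7.8 kcal/mol to +38.4 kcal/mol) at 51%; this step's class, at -48.9 kcal/mol, is of the first third; for related steps textbooks know this direction, the more downhill the earlier the saddle point, as the Hammond postulate. On a next step of this step's class allow for 7 points to either side of the class's median: eight of ten or more of its steps lie within that.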